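Which bonds have to be made and which broken in `CC(=O)/[CH:3]=[N+:9](\C)[CH2-:5].CO[CH:7]=[CH2:1]>>CO[C@H:7]1[CH2:5][N:9](C)[C@H:3](C(C)=O)[CH2:1]1`?

As drawn, from left to right, this step is a 1,3-dipolar cycloaddition of an azomethine ylide to an alkene.

Two new bonds have to be made, C3-C1 and C5-C7, and none breaks. The ylide is `CC(=O)/[CH:3]=[N+:9](\C)[CH2-:5]`. Its C3 bears one hydrogen and an acetyl group and is drawn with a double bond to N9; N9 carries the positive charge and a methyl group; C5 is a methylene end with the negative charge. The alkene is `CO[CH:7]=[CH2:1]`. Its C7 bears one hydrogen and the methoxy group, and C1 is an unsubstituted methylene end. The new bond C3-C1 joins the acetyl-bearing end of the ylide to the methylene end of the alkene, and the new bond C5-C7 joins the methylene end of the ylide to the methoxy-bearing carbon. C1-C7 drops to a single bond, and the carbon-nitrogen double bond at C3 becomes a single bond as well. The product, `CO[C@H:7]1[CH2:5][N:9](C)[C@H:3](C(C)=O)[CH2:1]1`, is a neutral five-membered ring of N9, C3, C1, C7 and C5.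

The class here is one where two molecules meet at the saddle point; the barriers stand above the separated molecules, and B3LYP-D3(BJ)/def2-SVP, gas phase, supplied energies, geometries and harmonic frequencies. Vibrations keep half a quantum each even at absolute zero: the zero-point energy; its change on the way to the saddle point goes into the barrier. For this step the calculation gives 5.5 kcal/mol in electronic energy and 6.3 kcal/mol with zero-point energy: its correction is +0.8 kcal/mol. Four in five of 170 counted steps of the class show a correction from +1.1 kcal/mol to +1.9 kcal/mol, median +1.5 kcal/mol; this step's correction lies under that range. Once 1.5 kcal/mol was added, the electronic barrier came within the margin, 0.4 kcal/mol, of the barrier with zero-point energy in at least four of five counted steps; estimate a further step likewise. Here: 5.5 kcal/mol plus 1.5 kcal/mol makes 7.0 kcal/mol, against 6.3 kcal/mol computed: 0.7 kcal/mol apart, outside the margin.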